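The dipole `[CH2:1]=[O+:5][O-:3]` carries two hydrogens on its carbon end C1, while its other end, the terminal oxygen O3, bears no other group; the central oxygen O5 stands between them. In the alkene `C1CC1[CH:7]=[CH2:9]`, C7 bears the cyclopropyl group and C9 bears two hydrogens. Two pairings of these ends are open. In one pairing, drawn as `[CH2:1]=[O+:5][O-:3].C1CC1[CH:7]=[CH2:9]>>C1CC1[C@H:7]1[O:3][O:5][CH2:1][CH2:9]1`, C1-C9 forms and O3-C7 forms. In the other, drawn as `[CH2:1]=[O+:5][O-:3].C1CC1[CH:7]=[CH2:9]>>C1CC1[C@@H:7]1[CH2:1][O:5][O:3][CH2:9]1`, C1-C7 forms and O3-C9 forms. On either pairing C1-O5 drops to a single bond and C7-C9 drops to a single bond. The products are five-membered rings with two adjacent oxygens: in `C1C[C@@H](C2CC2)OO1` the ring carbon bearing the cyclopropyl group is bonded to oxygen, and in `C1CC1C1COOC1` it is bonded to two carbons. Each pairing comes in an endo and an exo form, which gives four paths: the endo and the exo substituted carbon at oxygen paths, and the exo and the endo substituted carbon at carbon paths.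

From the structures the forecaster reasoned that C1 would be the electron-poor end of the dipole and O3 the electron-rich end. It reasoned that the cyclopropyl group would donate into the double bond and concentrate donor character at C9. The forecaster thought that C1 should pair with C9 and O3 with C7. The forecaster reasoned that any positive character at C7 would be stabilised by the cyclopropyl group. The endo arrangement was thought to cost repulsion between the ring and the dipole. The forecaster expected that the two paths with the substituted carbon at oxygen would lie below the two at carbon, with exo below endo each time.

What follows is electronic energy at ωB97M-V/def2-TZVP on geometries from B3LYP-D3(BJ)/def2-SVP in the gas phase wherever nothing else is named, with each barrier counted from the separated molecules. On the sequence of the four paths: the blind forecast that the barriers would rise in the order the exo substituted carbon at oxygen path, the endo substituted carbon at oxygen path, the exo substituted carbon at carbon path and the endo substituted carbon at carbon path holds as far as the calculation tells them apart: in rising order of the barrier in electronic energy above the separated molecules at ωB97M-V/def2-TZVP//B3LYP-D3(BJ)/def2-SVP in the gas phase: the exo substituted carbon at oxygen path, -4.4 kcal/mol; the endo substituted carbon at oxygen path, -2.8 kcal/mol; the exo substituted carbon at carbon path, -1.5 kcal/mol, and the endo substituted carbon at carbon path, -1.2 kcal/mol, about the same.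

How far have the bonds come at these saddle points? Bond orders are Wiberg bond orders in the IAO basis and charges are IAO charges, at B3LYP-D3(BJ)/def2-SVP. The transition state is early in all four paths. Take the pairing that joins C7 to O3. The optimised structures have C1-C9 at 2.35 Å and O3-C7 at 2.55 Å at the transition state of the endo substituted carbon at oxygen path, and C1-C9 at 2.41 Å and O3-C7 at 2.61 Å at the transition state of the exo substituted carbon at oxygen path. Now the pairing that joins C7 to C1, where the calculation finds C1-C7 at 2.41 Å and O3-C9 at 2.37 Å at the transition state of the exo substituted carbon at carbon path, and C1-C7 at 2.41 Å and O3-C9 at 2.39 Å at the transition state of the endo substituted carbon at carbon path. C1-C7 and O3-C9 are about equally far along at the transition state of the exo substituted carbon at carbon path, and at the transition state of the endo substituted carbon at carbon path, C1-C7 and O3-C9 are about equally far along.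

Within the oxygen pairing, the exo substituted carbon at oxygen path is favoured over the endo substituted carbon at oxygen path, of the paths computed, and the barrier in electronic energy above the separated molecules at ωB97M-V/def2-TZVP//B3LYP-D3(BJ)/def2-SVP in the gas phase of the exo substituted carbon at oxygen path lies 1.6 kcal/mol below that of the endo substituted carbon at oxygen path. Between the two exo paths, the barrier in electronic energy above the separated molecules at ωB97M-V/def2-TZVP//B3LYP-D3(BJ)/def2-SVP in the gas phase of the exo substituted carbon at oxygen path lies 2.9 kcal/mol below that of the exo substituted carbon at carbon path. The four paths show a range of 3.2 kcal/mol between the lowest and the highest value of the barrier in electronic energy above the separated molecules at ωB97M-V/def2-TZVP//B3LYP-D3(BJ)/def2-SVP in the gas phase in the series.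

The alkene carbons come next. The endo structure of the oxygen pairing carries a charge of -0.32 e on C9 at the transition state of the endo substituted carbon at oxygen path and a charge of -0.05 e on C7. Its exo partner carries a charge of -0.32 e on C9 at the transition state of the exo substituted carbon at oxygen path and a charge of -0.06 e on C7. In the carbon pairing, the exo structure carries a charge of -0.22 e on C9 at the transition state of the exo substituted carbon at carbon path and a charge of -0.16 e on C7, and the endo structure carries a charge of -0.22 e on C9 at the transition state of the endo substituted carbon at carbon path and a charge of -0.15 e on C7.

What charge does the terminal oxygen carry at each saddle point? In rising order of the charge on O3 at the transition state: the endo substituted carbon at oxygen path, -0.44 e, and the exo substituted carbon at oxygen path, -0.44 e, about the same; the endo substituted carbon at carbon path, -0.40 e, and the exo substituted carbon at carbon path, -0.40 e, about the same. Does the charge on O3 at the transition state go along with the barrier here?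

Among the four paths, in every pair that differs in both, the lower barrier in electronic energy above the separated molecules at ωB97M-V/def2-TZVP//B3LYP-D3(BJ)/def2-SVP in the gas phase goes with the more negative charge on O3 at the transition state; in one further pair the barrier differs though that charge does not.

Next come the reaction energies. In rising order of the reaction energy in electronic energy between the separate, relaxed molecules of the two sides at ωB97M-V/def2-TZVP//B3LYP-D3(BJ)/def2-SVP in the gas phase: the endo substituted carbon at oxygen path, -72.0 kcal/mol, and the exo substituted carbon at oxygen path, -72.0 kcal/mol, about the same; the endo substituted carbon at carbon path, -69.6 kcal/mol, and the exo substituted carbon at carbon path, -69.6 kcal/mol, about the same. Does the reaction energy go along with the barrier here?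

Among the four paths, in every pair that differs in both, the lower barrier in electronic energy above the separated molecules at ωB97M-V/def2-TZVP//B3LYP-D3(BJ)/def2-SVP in the gas phase goes with the lower reaction energy between the separate, relaxed molecules of the two sides; in one further pair the barrier differs though the reaction energy does not.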